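What is the barrier of the step `c1ccc(cc1C(=O)c1[c:8]([O-:9])oc2c(c1=O)cccc2)[N+]([O-])=O.C[CH2:6][Br:2]>>c1(c(=O)c2c(cccc2)o[c:8]1[O:9][CH2:6]C)C(=O)c1cc(ccc1)[N+]([O-])=O.[Br-:2]`, given that one saddle point can be quoted as several correct numbers?

O9-C6 forms and C6-Br2 breaks. In the substrate, O9 carries the formal negative charge and sits on C8, a ring carbon bonded to the ring oxygen. In the bromoethane, C6 is the methylene carbon, bonded to the methyl group and to Br2. In the product, O9 bears the ethyl group and Br2 stands alone as bromide. The drawing shows an SN2 attack on an alkyl halide by an aryloxide.

Three questions are open. How high is the saddle point? What becomes of that height when the kind of energy changes? From which zero is it counted?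

Both energies and geometries were taken from a neural network potential, OrbMol v2. Throughout, barriers start from the separated molecules, as gas-phase electronic energy, unless noted. The calculation assigns the step a barrier that comes to 14.9 kcal/mol in electronic energy above the separated molecules. The path was followed from a single initial conformer.

The next kind of energy on hand is free energy. Its low modes are treated after Grimme: each vibration receives an entropy between that of a harmonic oscillator and that of a free rotor, closer to the rotor the softer the vibration, while zero-point energy and enthalpy stay harmonic. The barrier from the separated molecules goes up by 12.8 kcal/mol once free energy (298 K, 1 atm, low modes treated after Grimme) replaces electronic energy. The same saddle point then carries a barrier that comes to 27.7 kcal/mol in free energy above the isolated molecules.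

The zero of the count remains. Two partners offer two candidates: the molecules kept apart, or the minimum that they form with each other. The second candidate gives the saddle point a barrier that comes to 23.3 kcal/mol in electronic energy above the complex of the two partners. From the partners' complex the electronic barrier is 8.4 kcal/mol higher than from the isolated molecules. The fourth number for this one saddle point is a barrier that comes to 24.4 kcal/mol in free energy above the two partners' complex. The potential imitates ωB97M-V in def2-TZVPD.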